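`COC(=O)[N-:6][N+:1](C)=[CH2:8].C[CH:3]=[CH2:5]>>COC(=O)[N:6]1[N:1](C)[CH2:8][C@@H:3](C)[CH2:5]1`

`COC(=O)[N-:6][N+:1](C)=[CH2:8].CO[CH:3]=[CH2:5]>>COC(=O)[N:6]1[N:1](C)[CH2:8][C@@H:3](OC)[CH2:5]1`

Taken from left to right as drawn, each of the two reactions is a 1,3-dipolar cycloaddition of an azomethine imine to an alkene.

The methyl member and the methoxy member start from the same azomethine imine. In it, N6 carries the negative charge and an ester group, while N1 carries the positive charge and a double bond to the methylene carbon C8. Its partner on the left-hand side of each reaction is an alkene whose double bond joins C3 to the methylene carbon C5. On the right-hand side of each reaction stands one molecule, a five-membered ring made up of N6, N1, C8, C3 and C5, with the formal charges gone. Two bonds appear there that the left-hand side does not have: C8-C3 forms, and N6-C5 forms. No bond is lost outright, but C8-N1 drops to a single bond, and C3-C5 drops to a single bond. The one change from member to member is the group on C3: a methyl group in the methyl member, a methoxy group, attached through its oxygen, in the methoxy member. On the left-hand side that group sits on an alkene carbon, and on the right-hand side on the ring carbon between C8 and C5. Either way, it stands directly on an atom whose bonds change.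

For both members the reaction energy is taken between the separate, relaxed molecules of the two sides, right-hand side less left-hand side; the four reaction energies are electronic energies, computed at B3LYP-D3(BJ)/def2-SVP; two reaction energies within 1.0 kcal/mol of each other are too close to call; otherwise the more negative one is named as the lower; reactants and products keep their gas-phase structures, and the solvent model is applied to these in a single-point calculation.

In the gas phase the methyl member shows a reaction energy of -49.7 kcal/mol, the methoxy member one of -46.3 kcal/mol; the difference comes to 3.4 kcal/mol, and the lower value belongs to the methyl member.

In a conductor-like polarizable continuum model of acetonitrile, -45.1 kcal/mol is computed as the reaction energy of the methyl member, -42.0 kcal/mol as that of the methoxy member; the difference comes to 3.1 kcal/mol, and the lower value belongs to the methyl member.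

Run the methoxy member's reaction forwards and the methyl member's backwards, on paper: the energy of that exchange is the methoxy member's reaction energy less the methyl member's.

From the gas phase to the conductor-like model of acetonitrile, +4.6 kcal/mol is the shift of the methyl member's reaction energy and +4.3 kcal/mol that of the methoxy member's; that takes the difference from +3.4 kcal/mol to +3.1 kcal/mol: a change of 0.3 kcal/mol.

Within the class (288 counted pairs from 303 reactions), 0.8 kcal/mol is the median size of a difference's change, 5.5 kcal/mol that of a reaction energy's shift; in eight pairs out of ten the change is 1.6 kcal/mol or less; of 200 pairs with a lower member in the gas phase, that member is still the lower in the conductor-like model of acetonitrile in 165, the other one in 3, and the call is too close in 32; the pairs counted for the class include this pair.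

If a further pair from the class is to be judged, take the difference as it stands in the gas phase and use that value in the conductor-like model of acetonitrile: eight pairs out of ten stay within 1.6 kcal/mol; of the 200 ranked pairs the ranking survives in 165; one reaction energy alone shifts by 5.5 kcal/mol in the median, at least double the 0.8 kcal/mol of a difference; agreement between the two settings is counted; the accuracy of the continuum model is a separate matter.

Held against that rule, this pair's difference changes by 0.3 kcal/mol, within the rule's 1.6 kcal/mol; in the gas phase as in the conductor-like model of acetonitrile, the lower reaction energy belongs to the methyl member.

How often such an estimate holds was counted on some computed cases of the class; for further cases it may hold less often.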